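`C[C:5](=[S:9])[O:4][c:1]1cccc(-c2ccc([N+](=O)[O-])cc2)c1`

C1-S9 has to be made and C1-O4 has to be broken in `C[C:5](=[S:9])[O:4][c:1]1cccc(-c2ccc([N+](=O)[O-])cc2)c1>>C[C:5]([S:9][c:1]1cccc(-c2ccc([N+](=O)[O-])cc2)c1)=[O:4]`. As drawn, from left to right, this step is a 1,3 shift of an aryl group from oxygen to sulfur in O-aryl thiono compounds. What does that ask of the atoms? C1 is a ring carbon, and it changes partner from O4 to S9. Both O4 and S9 stay on C5. O4-C5 rises to a double bond, and C5-S9 drops to a single bond. The second benzene ring, with its nitro group, stands alike on both sides of the arrow.

Reading the structures tells which bonds change, and it leaves the cost open. A request for the barrier is also unclear as it stands. Which energy is meant, counted from which structure, at which level and in which medium? Each of these has to be pinned down. Unless the sentence names something else, read every energy as electronic energy at ωB97M-V/def2-TZVP on geometries from B3LYP-D3(BJ)/def2-SVP in the gas phase and every barrier as measured from the reactant at its lowest located minimum.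

With that settled, how high is the climb? In the calculation, the step faces a 43.2 kcal/mol barrier in electronic energy above the reactant at its lowest located minimum at ωB97M-V/def2-TZVP//B3LYP-D3(BJ)/def2-SVP in the gas phase.

One figure invites the next question. Does it belong to the saddle point alone, or does it change with the method applied to it? A side-by-side reading is the way to find out, so the same structures go through other levels. For this step, the barrier in electronic energy above the reactant at its lowest located minimum in the gas phase, always with the saddle point and the minima on both sides as optimised at B3LYP-D3(BJ)/def2-SVP, comes to 41.6 kcal/mol at B3LYP-D3(BJ)/def2-SVP, 39.3 kcal/mol at B3LYP-D3(BJ)/def2-TZVP, 47.2 kcal/mol at M06-2X/6-31G(d) and 43.2 kcal/mol at ωB97M-V/def2-TZVP.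

A sceptic wants each gap with its sign, read against the level that produced the geometries. With B3LYP-D3(BJ)/def2-SVP as the reference, B3LYP-D3(BJ)/def2-TZVP//B3LYP-D3(BJ)/def2-SVP gives a barrier, counted from the reactant at its lowest located minimum, that is 2.3 kcal/mol lower, in electronic energy in the gas phase. Is there a gap of the opposite sign? With B3LYP-D3(BJ)/def2-SVP as the reference, M06-2X/6-31G(d)//B3LYP-D3(BJ)/def2-SVP gives a barrier, counted from the reactant at its lowest located minimum, that is 5.6 kcal/mol higher, in electronic energy in the gas phase.

One question remains: where does the step lead, with the aryl group on S9 and C5 doubly bound to O4? The step has a reaction energy that comes to -12.0 kcal/mol in electronic energy between the minima at the two ends of the path at ωB97M-V/def2-TZVP//B3LYP-D3(BJ)/def2-SVP in the gas phase. The same path shows a reaction energy that comes to -10.6 kcal/mol in electronic energy between the minima at the two ends of the path at B3LYP-D3(BJ)/def2-SVP in the gas phase.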